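Which bonds have to be made and broken to take `COC[CH2:8][C:3][O:7]C>>COC/[CH:8]=[CH:3]/[O:7]C` from left to right, and how high is its barrier?

The bond to make is H8-C3, and the bond to break is H8-C8. As drawn, from left to right, this step is a 1,2-shift of hydrogen in a singlet carbene.

Start with the reactant, `C[O:7][C:3][CH2:8]COC`, and read it along its backbone. That backbone is three carbons long: C3, then C8, then a methylene carbon with no label. Each end of this chain carries a methoxy group. The methoxy group on C3 is joined through O7, and the other one, on the unlabelled methylene carbon, has an oxygen with no label.

C3 is the carbene carbon. As drawn, it has two neighbours, C8 and O7, and it bears no hydrogen at all. C8, its neighbour in the chain, is a methylene carbon too. It bears two hydrogens, H8 and one with no label, and its remaining bond goes to the unlabelled methylene carbon, which makes the whole substituent on C8 a methoxymethyl group.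

H8 is the one hydrogen that changes partner. Its old partner, C8, and its new partner, C3, are directly bonded to each other, which places the reacting atoms side by side in the chain. The unnamed hydrogen on C8 and the entire methoxymethyl group keep their places on that carbon.

In the product, `C[O:7]/[CH:3]=[CH:8]/COC`, C8-C3 rises to a double bond, with O7 and the methoxymethyl group drawn trans across it. C3 now bears the former H8 and the methoxy group, and C8 bears its one remaining hydrogen and the methoxymethyl group.

Counted from the reactant at its lowest located minimum; in this class one molecule passes through the saddle point; all at B3LYP-D3(BJ)/def2-SVP in the gas phase, the geometries and harmonic frequencies too. Zero-point energy is what a molecule's vibrations keep at absolute zero; a barrier takes in its change from starting point to saddle point. This reaction's barrier: 22.3 kcal/mol in electronic energy, 19.7 kcal/mol with zero-point energy; the correction is -2.6 kcal/mol. Four in five of 117 counted reactions of the class show a correction from -2.6 kcal/mol to -1.6 kcal/mol, median -2.0 kcal/mol. Among these reactions a correction of -2.0 kcal/mol brought the electronic barrier to the one with zero-point energy, within a margin of 0.6 kcal/mol, in at least four cases in five. Here: 20.3 kcal/mol with the median correction, 19.7 kcal/mol by the calculation: 0.6 kcal/mol apart, inside the margin.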